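The groups on and next to the reacting atoms can be read from the drawing of the case, `O=C1CC[N+:8](=[CH2:2])[N-:6]1.C[C:1]#[C:5]c1cccc(F)c1>>C[C:1]1=[C:5](c2cccc(F)c2)[CH2:2][N:8]2CCC(=O)[N:6]21`. The step drawn here, read from left to right, is a 1,3-dipolar cycloaddition of an azomethine imine to an alkyne. In `[CH2:2]=[N+:8]1CCC(=O)[N-:6]1` the reacting atoms form the chain C2, N8, N6: C2 is a methylene end joined by a double bond to N8, which bears the formal positive charge, and N6 bears the formal negative charge. N8 and N6 are neighbours in a five-membered ring whose other members are two methylene carbons and a carbonyl carbon. The carbonyl carbon is bonded directly to N6, and a ring methylene carbon is bonded to N8. The partner `C[C:1]#[C:5]c1cccc(F)c1` is an alkyne with no hydrogen on either triply bonded carbon: C1 carries a methyl group, and C5 carries a phenyl ring with fluorine at a meta position. Two bonds form. C2-C5 joins the methylene end to the aryl-bearing alkyne carbon, and N6-C1 joins the negatively charged nitrogen to the methyl-bearing alkyne carbon. C2-N8 drops to a single bond, and C5-C1, triple in the alkyne, is drawn as a double bond in `C[C:1]1=[C:5](c2cccc(F)c2)[CH2:2][N:8]2CCC(=O)[N:6]12`. The product carries no formal charge on either nitrogen. C1, C5, C2, N8 and N6 make up a new five-membered ring, which shares both nitrogens with the original ring. In the product N6 is bonded to three atoms: the carbonyl carbon, C1 and N8. The barriers told here are electronic energies, all at B3LYP-D3(BJ)/def2-SVP; a barrier is counted from the separated molecules; the geometries are those optimised in the gas phase, and a solvent model enters by single-point energies on them. In the gas phase this step's barrier is 6.0 kcal/mol; in a conductor-like polarizable continuum model of acetonitrile it is 12.0 kcal/mol; the shift with the change of medium is +6.0 kcal/mol. In the class as counted, 187 steps, a median shift of +3.1 kcal/mol is found, and a span of +1.7 kcal/mol to +5.7 kcal/mol for eight of ten; this step belongs to those counted and lies above that span. When a further step of the class is taken up, the barrier in the conductor-like model of acetonitrile is estimated as the one in the gas phase plus 3.1 kcal/mol, the margin being 2.6 kcal/mol, the farthest that the span runs from its median; the margin is as wide as the shift scatters in the class and says nothing of a model's accuracy; at 2.6 kcal/mol the margin is over half of the median's 3.1 kcal/mol: the rule says which way the barrier shifts rather than how far. With this step's own numbers the rule reads 6.0 kcal/mol plus 3.1 kcal/mol, or 9.1 kcal/mol; computed in the conductor-like model of acetonitrile, the barrier is 12.0 kcal/mol; the gap, 2.9 kcal/mol, lies outside the margin; without the 3.1 kcal/mol of the rule the gap is 6.0 kcal/mol.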